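`C[C:7]([CH3:6])=[C:2](C)[CH-:1][N+:5]#[C:4]c1ccoc1>>C[C:7](=[CH2:6])/[C:2](C)=[CH:1]\[N:5]=[CH:4]\c1ccoc1`

`C[C:7]([CH3:6])=[C:2](C)[CH-:1][N+:5]#[C:4]C#N>>C[C:7](=[CH2:6])/[C:2](C)=[CH:1]\[N:5]=[CH:4]\C#N`

The two reactions drawn here belong to one class: read from left to right, each is a [1,6] shift of hydrogen from a methyl group, cis to the dipole on the far carbon of the vinyl group, to the nitrile carbon of a C-vinyl nitrile ylide, giving a 2-azatriene.

The reacting frame is the same in the 3-furyl member and the cyano member. C1 carries one hydrogen and a formal negative charge, and it is bonded to N5, the formally positive nitrogen of the nitrile unit, whose carbon is C4. C1 is also bonded to C2, which bears a methyl group and is doubly bonded to C7. C7 bears two methyl groups; one of them is C6, the carbon that holds H6. In both members the H6-C6 bond breaks and the H6-C4 bond forms. C6-C7 rises to a double bond, C2-C1 rises to a double bond, C7-C2 drops to a single bond, and C4-N5 drops from a triple to a double bond. The one group that differs sits directly on C4, an atom that gains a bond. In the 3-furyl member it is a five-membered ring of four carbons and one oxygen, attached through a ring carbon that is not bonded to the oxygen. In the cyano member it is a cyano group, attached through its carbon. Each product carries no formal charges: C6 is a methylene end, and C4 is an imine carbon bearing the former H6 and the group of its member.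

Both members' barriers are counted from the reactant at its lowest located minimum; no structure is optimised anew in the solvent model: the geometries are the gas-phase ones; all barriers here are electronic energies from one level, B3LYP-D3(BJ)/def2-SVP; a gap is called only where it is larger than 1.0 kcal/mol.

In the gas phase one finds a barrier of 11.5 kcal/mol for the 3-furyl member and of 13.9 kcal/mol for the cyano member: the 3-furyl member has the lower barrier, by 2.4 kcal/mol.

In a conductor-like polarizable continuum model of acetonitrile, the 3-furyl member has a barrier of 12.7 kcal/mol and the cyano member one of 15.4 kcal/mol; the gap is 2.7 kcal/mol, and the lower barrier is the 3-furyl member's.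

The change from the gas phase to the conductor-like model of acetonitrile moves the 3-furyl member's barrier by +1.2 kcal/mol and the cyano member's by +1.5 kcal/mol; the gap, the cyano member's barrier less the 3-furyl member's, goes from +2.4 kcal/mol to +2.7 kcal/mol: a move of 0.3 kcal/mol.

With 123 pairs of 113 reactions of this class counted, a barrier's move has a median size of 1.1 kcal/mol, a gap's move one of 0.2 kcal/mol, and eight of ten gaps move by no more than 0.6 kcal/mol; where the gap is called in the gas phase, in 40 pairs, the order holds in the conductor-like model of acetonitrile in 33, turns in none and is too close to call in 7; this pair is one of those counted.

As for a further pair of this class, carry the gap over from the gas phase to the conductor-like model of acetonitrile unchanged and allow 0.6 kcal/mol, which covers eight cases of ten; against a gap's 0.2 kcal/mol, a barrier's own median move is 1.1 kcal/mol: twice as much or more; none of these numbers says how accurate the continuum model is.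

Here the gap moves by 0.3 kcal/mol, which is within the allowance of 0.6 kcal/mol; and the order stands: the lower barrier is the 3-furyl member's in the gas phase and in the conductor-like model of acetonitrile.

How often such an estimate holds was counted on some computed cases of the class; for further cases it may hold less often.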